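The bonds to be made and broken can be read from `Br[C:4]#[N+:2][O-:8].CC[C:5](C)=[S:1]>>CC[C@:5]1(C)[O:8][N:2]=[C:4](Br)[S:1]1`. One molecule is bromonitrile oxide, an open chain of bromine, C4, N2 and O8, with a formal positive charge on N2 and a formal negative charge on O8. The other is a thioketone: C5 carries a methyl group and an ethyl group and is double-bonded to S1. Neither C4 nor C5 carries a hydrogen. At the two ends of the nitrile oxide unit, C4-S1 forms between the nitrile carbon and the sulfur, and O8-C5 forms between the oxygen and the thiocarbonyl carbon. No bond breaks outright: S1-C5 drops to a single bond, and the triple bond C4-N2 becomes a double bond. The formal charges on N2 and O8 are gone in the product as drawn. The product holds a new ring of five atoms, in which C4 now bears bromine and sulfur, and C5 now bears oxygen and sulfur and is drawn as a single stereocentre.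

As drawn, this reaction is a 1,3-dipolar cycloaddition of a nitrile oxide to a thiocarbonyl group; a card (a summary in numbers, counted over reactions of one class) of that class is counted over 34 such reactions that we have computed ourselves; all of them pair a nitrile oxide with thioformaldehyde, a thioaldehyde whose thioformyl group stands on a saturated carbon or an aromatic ring, or a thioketone; each holds 5 to 10 non-hydrogen atoms in all. All energies here are electronic, at ωB97M-V/def2-TZVP//B3LYP-D3(BJ)/def2-SVP in the gas phase, and a barrier is measured from the separated molecules. Eight of ten barriers of the card lie between 0.9 kcal/mol and 5.2 kcal/mol; the median is 2.5 kcal/mol. Estimating each member by the median of all the others gives a mean absolute error of 1.2 kcal/mol, and 79% of the members come out within two kcal/mol. Estimated from the other members alone, this reaction's barrier is 2.5 kcal/mol. For this reaction the calculation gives a barrier of 3.3 kcal/mol. Held against the range that eight in ten of the card's barriers fill, this barrier lies inside it. At 0.8 kcal/mol too low, the estimate's miss is smaller than the card's mean error of 1.2 kcal/mol. At the saddle point, for C4-S1 the card's middle eight tenths run from 2.45 Å to 2.55 Å, the card's estimate is 2.49 Å, the calculated length 2.51 Å; for O8-C5 the card's middle eight tenths run from 2.28 Å to 2.46 Å, the card's estimate is 2.36 Å, the calculated length 2.45 Å.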